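In the reaction as drawn, `CC(C)[C:1]#[N+:4][CH-:3][CH:10]=[C:7](C)[CH3:8]>>CC(C)/[CH:1]=[N:4]/[CH:3]=[CH:10]\[C:7](C)=[CH2:8]`, an isopropyl group sits on C1 and two methyl groups sit on C7, one of which contains C8 and H8. The step drawn here, read from left to right, is a [1,6] shift of hydrogen from a methyl group, cis to the dipole on the far carbon of the vinyl group, to the nitrile carbon of a C-vinyl nitrile ylide, giving a 2-azatriene. The reactant is an open chain in which C1 is triply bonded to N4, which bears the formal positive charge, and N4 is joined to C3, which bears the formal negative charge and one hydrogen. C3 is joined to C10, and C10 is double-bonded to C7. H8 passes from C8 to C1: the bond H8-C8 breaks and the new bond H8-C1 forms. C8 becomes a methylene end, and C8-C7 rises to a double bond. C7-C10 drops to a single bond, and C10-C3 rises to a double bond. The triple bond at the nitrile carbon is drawn as a double bond in the product, where C1 carries the former H8 and the isopropyl group, and neither N4 nor C3 bears a formal charge. The geometries are those optimised in the gas phase, and a solvent model enters by single-point energies on them; the zero of every barrier is the reactant at its lowest located minimum; the level is B3LYP-D3(BJ)/def2-SVP throughout, and the kind of energy is electronic. For this step the calculation gives a barrier of 14.5 kcal/mol in a conductor-like polarizable continuum model of acetonitrile and of 15.3 kcal/mol in the SMD (solvation model based on density) continuum model of acetonitrile; the shift with the change of model is +0.8 kcal/mol. With 166 steps of this class counted, the shift of the barrier has +0.6 kcal/mol as its median and +0.5 kcal/mol to +0.8 kcal/mol as the span of eight in ten; this step belongs to those counted and lies at the upper edge of that span. With a further step of the class in view, to get the barrier in the SMD model of acetonitrile, add 0.6 kcal/mol to the one in the conductor-like model of acetonitrile; the margin that goes with the estimate is 0.2 kcal/mol, the farthest that the span runs from its median; such a margin leaves each model's own error aside. With this step's own numbers the rule reads 14.5 kcal/mol plus 0.6 kcal/mol, or 15.1 kcal/mol; in the SMD model of acetonitrile the calculation finds 15.3 kcal/mol, so that 0.2 kcal/mol lies between the two, inside the margin; without the 0.6 kcal/mol of the rule the gap is 0.8 kcal/mol.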